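The bonds to be made in `C/[C:6](C1CC1)=[S+:2]\[O-:7].CC(=O)[C:3]#[CH:1]>>CC(=O)[C:3]1=[CH:1][C@@:6](C)(C2CC2)[S:2][O:7]1` are C6-C1 and O7-C3; no bond is broken outright, while C6-S2 drops to a single bond and the triple bond C1-C3 is a double bond in the product. The step drawn here, read from left to right, is a 1,3-dipolar cycloaddition of a sulfine (a thiocarbonyl oxide) to an alkyne. The sulfine `C/[C:6](=[S+:2]\[O-:7])C1CC1` is a chain of three atoms, C6, S2 and O7. C6 carries a methyl group and a cyclopropyl group and is double-bonded to S2. S2 carries a formal positive charge, and O7, bound to S2 by a single bond, carries a formal negative charge. As drawn, O7 stands on the same side of the C6-S2 double bond as the methyl group and on the opposite side from the cyclopropyl group. The alkyne `[CH:1]#[C:3]C(C)=O` has a terminal carbon, C1, which bears one hydrogen, and an internal carbon, C3, which bears an acetyl group. The two ends of the sulfine chain are the atoms that bond to the alkyne: C6 bonds to the terminal carbon C1, and O7 bonds to the acetyl-bearing carbon C3. S2, the middle atom, forms no new bond. The acetyl group, the methyl group and the cyclopropyl group stand outside the reacting atoms and are drawn unchanged. In the product `CC(=O)[C:3]1=[CH:1][C@@:6](C)(C2CC2)[S:2][O:7]1`, the new bonds close an uncharged five-membered ring of C6, S2, O7, C3 and C1. C6 is now a saturated stereocentre, drawn in one configuration, and bears the methyl group, the cyclopropyl group, S2 and C1. Electronic energies in the gas phase, barriers from the separated molecules; both levels on geometries from B3LYP-D3(BJ)/def2-SVP. From B3LYP-D3(BJ)/def2-SVP to ωB97M-V/def2-TZVP this step's barrier goes from 9.3 kcal/mol to 19.7 kcal/mol: by +10.4 kcal/mol. The 511 steps of its class computed alike show +10.6 kcal/mol in the median for that change, eight of ten between +9.5 kcal/mol and +11.7 kcal/mol: this step lies inside that span. The barrier at B3LYP-D3(BJ)/def2-SVP with the class's median added came within 1.1 kcal/mol of the barrier at ωB97M-V/def2-TZVP in eight of ten or more of these steps: allow for as much on a next step of the class. For this step too the sum came within the allowance: 19.9 kcal/mol, 0.2 kcal/mol from its barrier at ωB97M-V/def2-TZVP.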